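What does it do to the ring closure of this azide if the pentafluorophenyl group is swapped for a 3-furyl group?

Let us begin with the drawings. The pentafluorophenyl member is `[N-]=[N+]=Nc1cccc(-c2c(F)c(F)c(F)c(F)c2F)n1` and the 3-furyl member is `[N-]=[N+]=Nc1cccc(-c2ccoc2)n1`. Both are pyridines with an azide chain on one carbon beside the ring nitrogen and an aryl group on the other carbon beside it. With labels, the step for the pentafluorophenyl member is written `Fc1c(F)c(F)c(-c2ccc[c:6]([N:9]=[N+:4]=[N-:1])[n:8]2)c(F)c1F>>Fc1c(F)c(F)c(-c2ccc[c:6]3[n:9][n:4][n:1][n:8]23)c(F)c1F`. The azide sits on C6 through N9, its chain runs on through N4 to the end atom N1, and the ring nitrogen is N8. The new bond N8-N1 forms. The product has a five-membered ring of four nitrogens and one carbon, fused onto the pyridine ring. The changed group is bonded to neither N8 nor N1. It stands next to N8, on the carbon across N8 from C6. Nothing else differs between the two molecules.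

What would one expect from the structures alone? The forecaster pictured the lone pair of N8 attacking N1. It reasoned that the pentafluorophenyl group would pull density out of the pyridine ring and leave that lone pair less available. It thought that the two ortho fluorines would get in the way of N1. It argued that the 3-furyl group would donate somewhat into the pyridine and stand less in the way. The forecaster concluded that the 3-furyl member would have the lower barrier. It judged that a group one atom removed from N8 would perturb that nitrogen only mildly.

Unless something else is named, an energy here is an electronic energy at ωB97M-V/def2-TZVP on geometries from B3LYP-D3(BJ)/def2-SVP in the gas phase, and a barrier is counted from the reactant at its lowest located minimum. On the order of the two members, the blind forecast that the 3-furyl member would have the lower barrier holds: the barrier in electronic energy above the reactant at its lowest located minimum at ωB97M-V/def2-TZVP//B3LYP-D3(BJ)/def2-SVP in the gas phase for the pentafluorophenyl member, 20.6 kcal/mol, is higher than that for the 3-furyl member, 19.5 kcal/mol. As to the size of the gap, the blind forecast of 1.5 kcal/mol for the gap by which the 3-furyl member would lie below the other, both barriers taken in electronic energy above the reactant at its lowest located minimum at ωB97M-V/def2-TZVP//B3LYP-D3(BJ)/def2-SVP in the gas phase, came out 0.4 kcal/mol too large, which counts as a hit. Put as one figure, the barrier in electronic energy above the reactant at its lowest located minimum at ωB97M-V/def2-TZVP//B3LYP-D3(BJ)/def2-SVP in the gas phase of the pentafluorophenyl member lies 1.1 kcal/mol above that of the 3-furyl member.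

Now bring the two transition states side by side. Bond orders are Wiberg bond orders in the IAO basis and charges are IAO charges, at B3LYP-D3(BJ)/def2-SVP. The changed group stands next to N8, one end of the new bond N8-N1. On that atom, the charge on N8 at the transition state of the 3-furyl member, -0.20 e, and that at the transition state of the pentafluorophenyl member, -0.18 e, are about the same. The other end of the new bond is N1. The calculation finds N1 with a charge of -0.07 e at the transition state of the pentafluorophenyl member, beside N1 with a charge of -0.09 e at the transition state of the 3-furyl member. As for the place of these saddle points on the path, the transition state is early in both members.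

Then look at where the step ends. Once the ring is closed, the reaction energy in electronic energy between the separate, relaxed molecules of the two sides at ωB97M-V/def2-TZVP//B3LYP-D3(BJ)/def2-SVP in the gas phase for the pentafluorophenyl member, -2.7 kcal/mol, is higher than that for the 3-furyl member, -4.7 kcal/mol.

One further pair of barriers remains to set beside the first, and here the barrier in electronic energy above the reactant at its lowest located minimum at B3LYP-D3(BJ)/def2-SVP in the gas phase for the pentafluorophenyl member, 20.9 kcal/mol, is higher than that for the 3-furyl member, 19.6 kcal/mol.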